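Read the groups off the drawing: `O=C(Sc1ccccc1)/[CH:8]=[CH:1]/c1ccccc1.o1[cH:2][cH:9][cH:3][cH:4]1>>O=C(Sc1ccccc1)[C@H:8]1[C@H:1](c2ccccc2)[C@H:2]2O[C@@H:4]1[CH:3]=[CH:9]2`. C8 carries the carbonyl group, and the sulfur on that carbonyl bears a phenyl ring. C1, the other alkene carbon, carries a phenyl ring of its own. On the furan, C2 and C4 are the two carbons next to the ring oxygen, and each bears a single hydrogen. C9 and C3 sit between them.

In the product, C1 is bonded to C2, C8 is bonded to C4, and the ring oxygen spans C2 and C4. So C1-C2 forms and C8-C4 forms. C8-C1 becomes a single bond, C2-C9 and C3-C4 each drop to a single bond, and C9-C3 becomes double. The reaction is a Diels-Alder reaction. The origin of energies and coordinates is a neural network potential, OrbMol v2. The potential stands in for ωB97M-V with def2-TZVPD. A small network taught on related steps at the potential's target DFT level corrected geometries and energies alike.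

The two alkene carbons carry different groups, and the drawing leaves several questions open. How long are C1-C2 and C8-C4 at the saddle point? The saddle point shows a C1-C2 length of 2.04 Å and C8-C4 at 2.17 Å at the transition state.

How much bonding is there in each of them? For the numbers on bonds, GFN2-xTB provided the Wiberg bond orders and the charges. The optimised structure has a bond order of 0.41 for C1-C2 at the saddle point and a bond order of 0.33 for C8-C4.

And the bonds of the two reactants? The alkene bond shows a bond order of 1.37 for C8-C1 at the saddle point. Around the furan ring, the calculation shows a bond order of 1.28 for C2-C9, a bond order of 1.56 for C9-C3 and a bond order of 1.31 for C3-C4.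

Which molecule gives electrons to the other? The furan has given up electron density at the saddle point, and the substrate has taken up electron density at the transition state.

How high is the step, and where does it finish? For the energies, the measure is gas-phase electronic energy, from the isolated molecules. The reactants face a 19.3 kcal/mol barrier. The step closes with an energy of reaction of -9.3 kcal/mol between the separated, relaxed molecules of the two sides. The path was followed from one initial conformer. The carbonyl group on the alkene lies away from the diene (exo), and the other approach is not told here.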